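`C/[N:5]=[N+:1](\C)[N-:4]C.C1CC1[C:6]#[CH:3]`

Start with what sits on the reacting atoms: a methyl group on each of N5, N1 and N4, the cyclopropyl group on C6 and a hydrogen on C3. Here is the reaction as drawn: `C/[N:5]=[N+:1](\C)[N-:4]C.C1CC1[C:6]#[CH:3]>>C[N:5]1[N:1](C)[N:4](C)[C:6](C2CC2)=[CH:3]1`. Look at the formal charges on the left: N1 is positive and N4 is negative. Which bonds must form? N5-C3 and N4-C6 are the new bonds, and N5-N1 drops to a single bond. The product holds a ring of five atoms, with a double bond between C3 and C6.

As drawn, from left to right, this step is a 1,3-dipolar cycloaddition of an azimine to an alkyne.

What would you expect from the structures alone? The forecaster reasoned that the methyl groups at both ends would slightly raise the cost of approach. It judged the alkyne unactivated. It thought the cyclopropyl group only a mild donor. Neither frontier orbital interaction should be strongly favoured. The forecaster argued that an alkyne would react somewhat more slowly than an alkene because its linear geometry would have to bend. And the energy of the whole reaction? The forecaster reasoned that two sigma bonds would replace two pi bonds. It expected the lost dipole stabilization and the three adjacent substituted nitrogens to temper the gain. It still expected a strongly exothermic reaction.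

So how high is the climb? First the convention: what follows is electronic energy at ωB97M-V/def2-TZVP on geometries from B3LYP-D3(BJ)/def2-SVP in the gas phase wherever nothing else is named, with each barrier counted from the separated molecules. The calculation finds a 19.3 kcal/mol barrier in electronic energy above the separated molecules at ωB97M-V/def2-TZVP//B3LYP-D3(BJ)/def2-SVP in the gas phase. The blind forecast of 20.0 kcal/mol for the barrier in electronic energy above the separated molecules at ωB97M-V/def2-TZVP//B3LYP-D3(BJ)/def2-SVP in the gas phase lies 0.7 kcal/mol over the calculated value and counts as a hit.

Is that the only number you could quote for this saddle point? Walk through the kinds of energy. Next comes a 20.2 kcal/mol barrier in electronic energy with zero-point energy above the separated molecules at ωB97M-V/def2-TZVP//B3LYP-D3(BJ)/def2-SVP in the gas phase. After that stands a 19.9 kcal/mol barrier in enthalpy above the separated molecules at ωB97M-V/def2-TZVP//B3LYP-D3(BJ)/def2-SVP in the gas phase. The step to free energy brings a 31.9 kcal/mol barrier in free energy (harmonic, 1 atm) above the separated molecules at ωB97M-V/def2-TZVP//B3LYP-D3(BJ)/def2-SVP in the gas phase. The treatment of the low modes gives a 32.9 kcal/mol barrier in free energy (low modes after Grimme, 1 atm) above the separated molecules at ωB97M-V/def2-TZVP//B3LYP-D3(BJ)/def2-SVP in the gas phase.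

What is a standard state? It is the reference concentration at which each species is taken to be present when a free energy is quoted. Switch that reference and you have a 30.0 kcal/mol barrier in free energy (harmonic, 1 M) above the separated molecules at ωB97M-V/def2-TZVP//B3LYP-D3(BJ)/def2-SVP in the gas phase. Treat the low modes on that same reference and you reach a 31.0 kcal/mol barrier in free energy (low modes after Grimme, 1 M) above the separated molecules at ωB97M-V/def2-TZVP//B3LYP-D3(BJ)/def2-SVP in the gas phase.

Now keep the geometries and swap the method. The barrier in electronic energy above the separated molecules in the gas phase, always with the saddle point and the minima on both sides as optimised at B3LYP-D3(BJ)/def2-SVP, comes to 15.0 kcal/mol at B3LYP-D3(BJ)/def2-SVP, 22.2 kcal/mol at B3LYP/6-31G(d), 14.1 kcal/mol at B3LYP-D3(BJ)/6-31G(d), 17.9 kcal/mol at M06-2X/6-311+G(d,p) and 19.3 kcal/mol at ωB97M-V/def2-TZVP. Take these pair by pair. First, set against B3LYP-D3(BJ)/def2-SVP, B3LYP/6-31G(d)//B3LYP-D3(BJ)/def2-SVP raises the barrier, counted from the separated molecules, by 7.1 kcal/mol, both in electronic energy in the gas phase. Then, set against B3LYP-D3(BJ)/def2-SVP, B3LYP-D3(BJ)/6-31G(d)//B3LYP-D3(BJ)/def2-SVP moves the barrier, counted from the separated molecules, by 1.0 kcal/mol, which counts as about the same, both in electronic energy in the gas phase. Finally, set against B3LYP-D3(BJ)/def2-SVP, M06-2X/6-311+G(d,p)//B3LYP-D3(BJ)/def2-SVP raises the barrier, counted from the separated molecules, by 2.8 kcal/mol, both in electronic energy in the gas phase.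

And a continuum around the molecules? Going from the gas phase to a conductor-like polarizable continuum model of acetonitrile at B3LYP-D3(BJ)/def2-SVP, in electronic energy, raises the barrier, counted from the separated molecules, by 3.8 kcal/mol. Next, going from the gas phase to the SMD (solvation model based on density) continuum model of acetonitrile at B3LYP-D3(BJ)/def2-SVP, in electronic energy, raises the barrier, counted from the separated molecules, by 3.2 kcal/mol. Turn to the other solvent: going from the gas phase to a conductor-like polarizable continuum model of toluene at B3LYP-D3(BJ)/def2-SVP, in electronic energy, raises the barrier, counted from the separated molecules, by 2.1 kcal/mol. Its second model completes the set: going from the gas phase to the SMD (solvation model based on density) continuum model of toluene at B3LYP-D3(BJ)/def2-SVP, in electronic energy, raises the barrier, counted from the separated molecules, by 1.3 kcal/mol.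

Where does the step lead? The path shows a reaction energy of -39.8 kcal/mol in electronic energy between the minima at the two ends of the path at B3LYP-D3(BJ)/def2-SVP in the gas phase. The calculation reaches a reaction energy of -41.8 kcal/mol in electronic energy between the minima at the two ends of the path at ωB97M-V/def2-TZVP//B3LYP-D3(BJ)/def2-SVP in the gas phase. The two sides show a reaction energy of -53.7 kcal/mol in electronic energy between the separate, relaxed molecules of the two sides at ωB97M-V/def2-TZVP//B3LYP-D3(BJ)/def2-SVP in the gas phase. The blind forecast of -45.0 kcal/mol for the reaction energy in electronic energy between the separate, relaxed molecules of the two sides at ωB97M-V/def2-TZVP//B3LYP-D3(BJ)/def2-SVP in the gas phase lies 8.7 kcal/mol over the calculated value.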